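Reading the drawing first. In `CO[c:2]1o[cH:1][cH:3][cH:8]1`, C2 carries the methoxy group and sits beside the ring oxygen, with C8 as its ring neighbour. C1 is the other carbon beside that oxygen, carries only hydrogen and has C3 as its ring neighbour. In `Fc1ccccc1C[CH:6]=[O:5]`, C6 is the aldehyde carbon, double-bonded to O5, and its other carbon neighbour is a methylene group joined to a benzene ring with an ortho fluorine.

The whole step as drawn: `CO[c:2]1o[cH:1][cH:3][cH:8]1.Fc1ccccc1C[CH:6]=[O:5]>>CO[C@:2]12O[C@H:1]([CH:3]=[CH:8]1)[O:5][C@@H:6]2Cc1ccccc1F`.

As drawn, from left to right, this step is a hetero-Diels-Alder reaction of a diene with a heterodienophile.

Two bonds form, C2-C6 and C1-O5. C6-O5 drops to a single bond. C2-C8 and C3-C1 each drop to a single bond, and C8-C3 rises to a double bond. The ring oxygen ends up as a one-atom bridge. The computed transition state is endo, and its reacting atoms form a ring of six atoms.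

What would one expect from the structures alone? The forecaster reasoned that the furan would have to give up the stabilisation of its ring in the transition state. The forecaster thought that neither partner was strongly activated. Both points should push the barrier up. The forecaster expected a mildly downhill reaction energy. Swapping the strong carbon-oxygen double bond for a single bond plus a new carbon-carbon bond should bring only a modest gain. Two oxygens beside the methoxy-bearing carbon of the product should add back enough energy to keep that value negative.

Now for real numbers. Convention for these notes: the level is ωB97M-V/def2-TZVP//B3LYP-D3(BJ)/def2-SVP in the gas phase, the energies are given in electronic energy and a barrier is counted from the separated molecules, unless something else is named. The calculation gives a barrier of 22.9 kcal/mol in electronic energy above the separated molecules at ωB97M-V/def2-TZVP//B3LYP-D3(BJ)/def2-SVP in the gas phase. On this first number, the blind forecast of 27.0 kcal/mol for the barrier in electronic energy above the separated molecules at ωB97M-V/def2-TZVP//B3LYP-D3(BJ)/def2-SVP in the gas phase proved 4.1 kcal/mol too high.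

The complex of the two partners is the other possible starting point. There the computed path has a barrier of 28.3 kcal/mol in electronic energy above the complex of the two partners at ωB97M-V/def2-TZVP//B3LYP-D3(BJ)/def2-SVP in the gas phase. As for the gap between the two zeros, counted from the complex of the two partners the barrier in electronic energy at B3LYP-D3(BJ)/def2-SVP in the gas phase is 7.7 kcal/mol higher than counted from the separated molecules. One caution: in a basis of this size each partner borrows the other's basis functions once the two are close, which lowers the complex and the transition state by a few kcal/mol against the separated molecules (basis-set superposition).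

Next question: how far does the barrier move when the structures stay fixed and only the method changes? Keeping the structures of the saddle point and of the minima on both sides as B3LYP-D3(BJ)/def2-SVP gave them, the barrier in electronic energy above the separated molecules in the gas phase is 19.7 kcal/mol at B3LYP-D3(BJ)/def2-SVP, 24.2 kcal/mol at B3LYP-D3(BJ)/def2-TZVP, 21.8 kcal/mol at M06-2X/6-311+G(d,p), 19.3 kcal/mol at M06-2X/6-31G(d) and 22.9 kcal/mol at ωB97M-V/def2-TZVP. Staying with one functional, going from B3LYP-D3(BJ)/def2-SVP to B3LYP-D3(BJ)/def2-TZVP//B3LYP-D3(BJ)/def2-SVP, in electronic energy in the gas phase, raises the barrier, counted from the separated molecules, by 4.5 kcal/mol. Switching the functional as well, going from B3LYP-D3(BJ)/def2-SVP to M06-2X/6-311+G(d,p)//B3LYP-D3(BJ)/def2-SVP, in electronic energy in the gas phase, raises the barrier, counted from the separated molecules, by 2.1 kcal/mol. Going from B3LYP-D3(BJ)/def2-SVP to M06-2X/6-31G(d)//B3LYP-D3(BJ)/def2-SVP, in electronic energy in the gas phase, moves the barrier, counted from the separated molecules, by 0.4 kcal/mol: the two values count as about the same.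

Last, where the step leads. The two sides differ by a reaction energy that comes to -3.2 kcal/mol in electronic energy between the separate, relaxed molecules of the two sides at ωB97M-V/def2-TZVP//B3LYP-D3(BJ)/def2-SVP in the gas phase. The blind forecast of -9.0 kcal/mol for the reaction energy in electronic energy between the separate, relaxed molecules of the two sides at ωB97M-V/def2-TZVP//B3LYP-D3(BJ)/def2-SVP in the gas phase proved 5.8 kcal/mol too low. The path has a reaction energy that comes to 2.7 kcal/mol in electronic energy between the minima at the two ends of the path at ωB97M-V/def2-TZVP//B3LYP-D3(BJ)/def2-SVP in the gas phase. The geometry's surface has a reaction energy that comes to 8.9 kcal/mol in electronic energy between the minima at the two ends of the path at B3LYP-D3(BJ)/def2-SVP in the gas phase.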